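I start with what is drawn. The reactant is `[H]/N=C(\C#N)OCC`, with labels `[H]/N=C(/OC[CH3:6])[C:9]#[N:4]`. An imino carbon carries two groups: an ethoxy group through oxygen, and a cyano group, C9 triply bonded to N4. C6 is the terminal carbon of the ethoxy chain. It is one carbon away from the oxygen, and H6 is one of its hydrogens. The product is `[H]/[N:4]=[C:9]1\[CH2:6]CO\C1=N\[H]`. I count its ring as drawn: oxygen, the carbon next to it, C6, C9 and the old imino carbon, so five atoms. Each of the two neighbouring ring carbons now bears an imino group outside the ring.

Now the bookkeeping. C6-C9 forms. N4-H6 forms. C6-H6 breaks. C9-N4 drops to a double bond. The reacting atoms C6, H6, N4 and C9 make a ring of four atoms at the transition state.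

What would one expect from this alone? The forecaster reasoned that a carbon-hydrogen bond adding across a triple bond through four centres is the least favourable way to move a hydrogen. It thought that this hydrogen transfer should carry the cost, and it expected a very high barrier on that ground. The forecaster pictured the two carbons drawing close first, with H6 expected to loosen from C6 while still distant from N4. The forecaster concluded that C6-H6 would change before N4-H6. The forecaster judged that a saddle point with the carbon-carbon bond largely made should lie late. With carbon-carbon bonding ahead of the hydrogen shift, it expected a path in two stages.

Now I walk the path. I need conventions: unless something else is named, an energy here is an electronic energy at B3LYP-D3(BJ)/def2-SVP in the gas phase, and a barrier is counted from the minimum at the reactant end of the path. Also, bond orders are Wiberg bond orders in the IAO basis.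

I begin near the reactant end and look at where H6 stands between C6 and N4. In the calculation, at 5% of the stretch of the path in which the bonds change the electronic energy at B3LYP-D3(BJ)/def2-SVP in the gas phase is 34.0 kcal/mol above the minimum at the reactant end of the path, with C6-C9 at 2.25 Å (bond order 0.04), N4-H6 at 1.97 Å (0.00), C6-H6 at 1.07 Å (0.84).

Next I want the top. Where does it lie? The transition state comes at 55% of the stretch of the path in which the bonds change. There I ask how the breaking bond compares with the two forming ones. C6-H6 is further along than C6-C9 at the transition state, and at the transition state, N4-H6 is less advanced than C6-H6.

How high is the top? The path itself shows a barrier in electronic energy above the minimum at the reactant end of the path at B3LYP-D3(BJ)/def2-SVP in the gas phase that comes to 87.1 kcal/mol. A single point on the same geometry yields a barrier in electronic energy above the minimum at the reactant end of the path at ωB97M-V/def2-TZVP//B3LYP-D3(BJ)/def2-SVP in the gas phase that comes to 89.6 kcal/mol. On the height, the blind forecast of 62.0 kcal/mol for the barrier in electronic energy above the minimum at the reactant end of the path at B3LYP-D3(BJ)/def2-SVP in the gas phase came out 25.1 kcal/mol too low.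

I move past the top and look at the same three distances again, with an eye on which atom now carries H6. The computed path says that at 74% of the stretch of the path in which the bonds change the electronic energy at B3LYP-D3(BJ)/def2-SVP in the gas phase is 60.1 kcal/mol above the minimum at the reactant end of the path, with C6-C9 at 1.96 Å (bond order 0.74), N4-H6 at 1.10 Å (0.71), C6-H6 at 1.98 Å (0.01).

Now the midpoints of the three bond changes. C6-H6 is half changed at 41% of the stretch of the path in which the bonds change. C6-C9 is half changed at 60% of that stretch, and N4-H6 is half changed at 63% of that stretch. The guess that carbon-carbon bonding would run ahead of the hydrogen shift is not borne out: C6-H6 reaches its midpoint before C6-C9.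

The sequence of the two bonds to hydrogen: the blind forecast that C6-H6 would change before N4-H6 along the path has the numbers leaning in its favour: they put C6-H6 ahead, though not by enough on every measure for a firm call.

As to the place of the saddle point, the forecast that the transition state would be late does not hold: judged by how far the bond changes have come, the transition state is central.

The forecast that the path would run in two stages does not hold: along the path the bonds change in one stage.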